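`O=[S:3]1(=O)[CH2:2][C:8](Br)=[CH:6][C@@H:7]1c1ccccc1`

A phenyl group sits on C7 and a bromine atom on C8 in the five-membered ring of the reactant, and S3, which lies between C2 and C7, carries two oxo oxygens: `O=[S:3]1(=O)[CH2:2][C:8](Br)=[CH:6][C@@H:7]1c1ccccc1>>O=[S:3]=O.Br[C:8](=[CH2:2])/[CH:6]=[CH:7]/c1ccccc1`. As drawn, from left to right, this step is a cheletropic loss of sulfur dioxide from a 3-sulfolene to a diene.

The ring runs from S3 through C2, C8, C6 and C7 and back to S3. The two carbons on S3 differ as drawn: C2 is a methylene carbon with two hydrogens, and C7 bears one hydrogen and the phenyl group. With its four different substituents, C7 is the stereocentre of the reactant. C8 and C6 share the carbon-carbon double bond of the ring; C8 holds the bromine and C6 holds one hydrogen. C2 stands next to C8 and C7 next to C6, one on each side of that double bond. Two bonds break in the step, C2-S3 and C7-S3, and these are the two bonds that tie the sulfur to the ring. The three links of the carbon backbone stay in place while their orders change: C2-C8 rises to a double bond, C8-C6 drops to a single bond, and C6-C7 rises to a double bond. The carbon-bromine bond and the bonds of the phenyl group are the same on both sides as drawn. The sulfur leaves with both oxo oxygens as sulfur dioxide. The open chain from C2 to C7 is the diene: C2 is a terminal methylene carbon, C8 bears the bromine, and C7 has lost its stereocentre and holds its phenyl group trans to C8 across the new double bond.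

Counted from the reactant at its lowest located minimum: electronic energies, gas phase, geometries from B3LYP-D3(BJ)/def2-SVP throughout. The barrier of this step: 15.7 kcal/mol at B3LYP-D3(BJ)/def2-SVP; 19.2 kcal/mol at B3LYP-D3(BJ)/def2-TZVP; the move, +3.5 kcal/mol. In its class, 477 steps computed alike, the same change comes to +5.2 kcal/mol in the median and to between +3.7 kcal/mol and +6.3 kcal/mol in eight of ten: this step lies under the lower end of that span. A next step of this class computed alike: its barrier at B3LYP-D3(BJ)/def2-SVP plus the class's median, give or take 1.5 kcal/mol, is what to expect at B3LYP-D3(BJ)/def2-TZVP: it held in eight of ten or more of these steps. On this step itself 15.7 kcal/mol with the median added gives 20.9 kcal/mol, 1.7 kcal/mol from the 19.2 kcal/mol at B3LYP-D3(BJ)/def2-TZVP: outside that allowance. This step's barrier is better taken from ωB97M-V/def2-TZVP, which on the same geometries gives 29.4 kcal/mol.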